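Right, let us work through this case step by step. We begin at the reactant end of the path, with the molecule on the left of this reaction: `CCC(=O)[C:7]1=[CH:3][CH:4]=[CH:9]C[CH2:8]1>>CCC(=O)[C:7]1=[CH:8]C[CH2:9][CH:4]=[CH:3]1`. Read the left side atom by atom. You have a six-membered ring, and on C7 it carries a side chain of three carbons whose carbonyl group is joined directly to the ring. C7 is double-bonded to C3, C3 is single-bonded to C4, and C4 is double-bonded to C9, which gives you two ring double bonds joined through C3-C4. From C9 the ring goes on through an unlabelled methylene carbon to C8, and C8 closes the ring back to C7. H8 is bonded to C8.

Now read the right side and compare. The former H8 is bonded to C9 there, so H8-C9 forms and H8-C8 breaks. The ring keeps its six atoms. The double bonds have changed places as well: C8-C7 rises to a double bond and C3-C4 rises to a double bond, while C7-C3 drops to a single bond and C4-C9 drops to a single bond.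

What do you call such a step? The step drawn here, read from left to right, is a [1,5]-sigmatropic hydrogen shift.

Let me fix our terms for the walk along the path. What follows is electronic energy at B3LYP-D3(BJ)/def2-SVP in the gas phase wherever nothing else is named, with each barrier counted from the minimum at the reactant end of the path. Also, by bond order is meant the Wiberg bond order in the IAO basis, by charge the IAO charge.

Keep your eye on H8, C8 and C9. 1% into the stretch of the path in which the bonds change, the electronic energy at B3LYP-D3(BJ)/def2-SVP in the gas phase stands at 18.4 kcal/mol above the minimum at the reactant end of the path; H8-C9 is 2.08 Å long (bond order 0.04), H8-C8 is 1.13 Å long (0.87).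

Where does the transition state lie? The transition state comes at 51% of the stretch of the path in which the bonds change.

How high does the path go? The calculation gives a barrier in electronic energy above the minimum at the reactant end of the path at B3LYP-D3(BJ)/def2-SVP in the gas phase that comes to 44.9 kcal/mol. Right beside it stands a barrier in electronic energy above the minimum at the reactant end of the path at ωB97M-V/def2-TZVP//B3LYP-D3(BJ)/def2-SVP in the gas phase that comes to 45.5 kcal/mol.

And how far have the two bonds to H8 changed at the transition state? The two forming and breaking bonds have made 51% of their change in bond order at the transition state, on average: by that measure (under 40% early, over 60% late) it is central; where it lies on the way, in per cent of the stretch, is another measure.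

Now, do H8-C8 and H8-C9 change one after the other, or together? Along the path H8-C8 and H8-C9 change together. The path has a single stage.

Now return to H8-C9 and H8-C8. 71% into the stretch of the path in which the bonds change, the electronic energy at B3LYP-D3(BJ)/def2-SVP in the gas phase stands at 36.7 kcal/mol above the minimum at the reactant end of the path; H8-C9 is 1.27 Å long (bond order 0.72), H8-C8 is 1.73 Å long (0.17). The point at 71% of that stretch is not the path's end: its energy stands 33.5 kcal/mol above the minimum at the product end of the path. The step shows a reaction energy of 3.2 kcal/mol in electronic energy between the minima at the two ends of the path at B3LYP-D3(BJ)/def2-SVP in the gas phase.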